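What can be read off the drawing before any energy is asked for? The diene `[CH2:7]=[C:3](C)[C:4](=[CH2:9])F` carries a methyl group on C3 and a fluorine on C4, while both of its ends, C7 and C9, are plain methylene groups. The aldehyde `[O:8]=[CH:6]C1CC1` has a cyclopropyl ring on C6 and nothing but lone pairs on O8. In the product `C[C:3]1=[C:4](F)[CH2:9][O:8][C@H:6](C2CC2)[CH2:7]1` the new bond C7-C6 forms, and the new bond C9-O8 forms as well, so a six-membered ring with one oxygen closes. C3-C4 rises to a double bond; C7-C3, C4-C9 and C6-O8 each drops to a single bond. The reacting atoms form a ring of six at the exo transition state.

How high should the climb be? The forecaster reasoned that unsubstituted diene ends would offer an open approach. It reasoned that methyl and fluorine would leave the diene only mildly nucleophilic. The forecaster argued that an aldehyde lacking any acid activation would give up its strong carbon-oxygen double bond reluctantly, so that the barrier should be raised. For the reaction energy the forecaster expected a release, since two sigma bonds would replace two pi bonds, but it thought the release would be cut back by the cost of the carbonyl pi bond.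

Which number is meant by the barrier has to be fixed at the outset: barriers are counted from the separated molecules; unless something else is named they are given in electronic energy, in the gas phase, at ωB97M-V/def2-TZVP//B3LYP-D3(BJ)/def2-SVP. For this saddle point the calculation finds a 32.0 kcal/mol barrier in electronic energy above the separated molecules at ωB97M-V/def2-TZVP//B3LYP-D3(BJ)/def2-SVP in the gas phase. On that height, the blind forecast of 27.5 kcal/mol for the barrier in electronic energy above the separated molecules at ωB97M-V/def2-TZVP//B3LYP-D3(BJ)/def2-SVP in the gas phase was 4.5 kcal/mol too low. The two sides of the equation are separated by a reaction energy in electronic energy between the separate, relaxed molecules of the two sides at ωB97M-V/def2-TZVP//B3LYP-D3(BJ)/def2-SVP in the gas phase that comes to -23.6 kcal/mol. The blind forecast of -20.0 kcal/mol for the reaction energy in electronic energy between the separate, relaxed molecules of the two sides at ωB97M-V/def2-TZVP//B3LYP-D3(BJ)/def2-SVP in the gas phase was 3.6 kcal/mol too high.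

What happens once the vibrations are counted? With zero-point energy, going from electronic energy to electronic energy with zero-point energy at B3LYP-D3(BJ)/def2-SVP in the gas phase raises the barrier, counted from the separated molecules, by 1.1 kcal/mol. For the enthalpy, going from electronic energy to enthalpy at B3LYP-D3(BJ)/def2-SVP in the gas phase moves the barrier, counted from the separated molecules, by 0.5 kcal/mol, which counts as about the same. The free energy is another matter: going from electronic energy to free energy (harmonic, 1 atm) at B3LYP-D3(BJ)/def2-SVP in the gas phase raises the barrier, counted from the separated molecules, by 13.6 kcal/mol. Treating the low modes differently, going from electronic energy to free energy (low modes after Grimme, 1 atm) at B3LYP-D3(BJ)/def2-SVP in the gas phase raises the barrier, counted from the separated molecules, by 14.3 kcal/mol. Which concentration does a free energy refer to? The standard state for dissolved species sets every species at one mole per litre in place of the pressure of one atmosphere. On that standard state the same saddle point has a 43.7 kcal/mol barrier in free energy (harmonic, 1 M) above the separated molecules at ωB97M-V/def2-TZVP//B3LYP-D3(BJ)/def2-SVP in the gas phase.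

From where is the count taken? The two partners can meet in a complex ahead of the saddle point, and from there the climb is a 34.1 kcal/mol barrier in electronic energy above the complex of the two partners at ωB97M-V/def2-TZVP//B3LYP-D3(BJ)/def2-SVP in the gas phase.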